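Which bonds change in the step `C[C:8](C)=[C:2]=O.C[C:7]#[CH:5]>>C[C:8]1(C)[C:2](=O)[CH:5]=[C:7]1C`, and what barrier does the calculation give for it?

As drawn, from left to right, this step is a [2+2] cycloaddition of a ketene with an alkyne to a cyclobutenone.

Two bonds have to be made: C8-C7 forms and C2-C5 forms. No bond breaks outright, but two bonds already present change their order as drawn: C8-C2 drops to a single bond, and C5-C7, a triple bond in the alkyne, is a double bond in the product.

The ketene is dimethylketene, a chain of C8, C2 and oxygen joined by two double bonds. C8 carries two methyl groups, while C2 carries only its oxygen and has no hydrogen. The alkyne is propyne, in which C7 carries one methyl group and C5 carries one hydrogen atom. All four reacting atoms are carbon, two from each molecule. The pairing as drawn makes neighbours of C7 and C8, the two atoms that carry methyl groups, and of C5 and C2, the two that carry none.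

No hydrogen shifts and no atom leaves, so the product holds every atom of the two reactants. The methyl groups, the hydrogen atom on C5 and the carbon-oxygen double bond on C2 all stay where they are drawn. What is new in the product is a four-membered ring of C8, C2, C5 and C7, in which C8 is a saturated carbon bearing both methyl groups and C2 is a ring ketone carbon.

Barriers from the separated molecules, in electronic energy, in the gas phase, on geometries optimised at B3LYP-D3(BJ)/def2-SVP. The barrier of this step: 27.3 kcal/mol at M06-2X/def2-TZVP; 27.1 kcal/mol at ωB97M-V/def2-TZVP; the move, -0.2 kcal/mol. Over 33 steps of the class, computed alike, that change has a median of -0.8 kcal/mol; its middle eight tenths run from -1.4 kcal/mol to +0.3 kcal/mol: this step lies inside that span. In eight of ten or more of these steps the class's median, added to the barrier at M06-2X/def2-TZVP, gave the barrier at ωB97M-V/def2-TZVP to within 1.1 kcal/mol: on a next step of the class computed alike allow for that much. This step's own sum, 26.5 kcal/mol, misses its barrier at ωB97M-V/def2-TZVP by 0.6 kcal/mol: within the allowance; with nothing added the two barriers lie 0.2 kcal/mol apart; this step is itself among the 33 steps counted.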